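In the step `[H]/[N:2]=[C:6](\C)[CH2:7][CH:1](C)[NH:4]C>>C[C:6]([NH2:2])=[CH2:7].C/[N:4]=[CH:1]/C`, a methyl group sits on each of C6, C1 and N4. A hydrogen-nitrogen bond forms, a carbon-carbon bond breaks, a hydrogen-nitrogen bond breaks, a carbon-carbon single bond becomes a double bond, a carbon-nitrogen single bond becomes a double bond and a carbon-nitrogen double bond becomes a single bond: this pattern the step shares with the other members of its class, steps that start from one molecule, all from a public data set, all recomputed alike. Membership goes by the changing bonds and by which of them share an atom, not by what else the molecule bears; the largest member has 10 non-hydrogen atoms.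

The reactant is one open-chain molecule with two nitrogen centres. At one end stands an imine: N2 carries one hydrogen and a double bond to C6, and C6 also carries its methyl group and the methylene carbon C7. C7 links this imine carbon to C1, which bears one hydrogen, its methyl group and the amine nitrogen N4. N4 is a secondary amine nitrogen, with its methyl group and the hydrogen H4. The hydrogen H4 passes from one nitrogen to the other: the N4-H4 bond breaks and the N2-H4 bond forms. The C1-C7 bond breaks as well. C6-C7 rises to a double bond, C6-N2 drops to a single bond and C1-N4 rises to a double bond. At the saddle point the reacting atoms H4, N2, C6, C7, C1 and N4 form a ring of six atoms. Two molecules result: an enamine, in which N2 bears two hydrogens and C7 is a methylene end, and an imine, in which C1 bears one hydrogen and its methyl group.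

Both barriers are electronic energies in the gas phase, counted from the minimum at the reactant end of the path, on geometries from B3LYP-D3(BJ)/def2-SVP. 40.7 kcal/mol at M06-2X/def2-TZVP, 43.1 kcal/mol at ωB97M-V/def2-TZVP: this step's barrier moves by +2.4 kcal/mol between the two. Eight of ten of the 46 steps of its class computed alike show a move between +1.1 kcal/mol and +2.3 kcal/mol, with a median of +1.7 kcal/mol: this step lies over the upper end of that span. What carries over to a next step computed alike is the barrier at M06-2X/def2-TZVP plus the class's median, with an allowance of 0.6 kcal/mol, as an estimate of the barrier at ωB97M-V/def2-TZVP: eight of ten or more of the counted steps lay inside. This step's own barriers, 40.7 kcal/mol at M06-2X/def2-TZVP and 43.1 kcal/mol at ωB97M-V/def2-TZVP, differ by 2.4 kcal/mol; the sum with the median, 42.4 kcal/mol, is 0.7 kcal/mol off, outside the allowance. This step is one of the 46 steps counted.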